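Take nothing from the arrows alone; start with the reaction as drawn: `C/[CH:4]=[CH:1]/[CH:5](O)[OH:9]>>O[CH:5]=[O:9].C[C:4]#[CH:1].[H][H]`. Which of the named atoms around the propenyl group and the diol carbon C5 turns more positive than any other on the way to the transition state?

The reactant `C/[CH:4]=[CH:1]/[CH:5](O)[OH:9]` is a butenyl chain whose end carbon C5 carries two hydroxyl groups. The products are formic acid `O[CH:5]=[O:9]`, propyne `C[C:4]#[CH:1]` and dihydrogen `[H][H]`. Three bonds break: C4-H4, C5-C1 and O9-H9. One bond, H9-H4, forms. The reacting atoms H4, C4, C1, C5, O9 and H9 make a ring of six atoms at the transition state. For the three fragments the calculation adds a caution: at the product end of the path the product molecules lie side by side in one complex.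

In the order reactant end of the path, transition state, product end, the bonds that change have these Wiberg orders (IAO basis, at B3LYP-D3(BJ)/def2-SVP): H9-H4 0.00, 0.60, 0.99; C4-H4 0.93, 0.25, 0.00; C5-C1 0.99, 0.36, 0.00; O9-H9 0.86, 0.27, 0.01; C1-C4 1.91, 2.45, 2.83; C5-O9 0.98, 1.49, 1.78.

For the ring of reacting atoms from H4 round to H9, the synchronicity at the transition state is 0.96: it is counted only over the bonds that form or break (H9-H4, C4-H4, C5-C1 and O9-H9), not over those that only change their order, and 1 would mean that all of them have gone through the same share of their change in bond order. The two hydrogens H4 and H9 leave a vinyl carbon and a hydroxyl oxygen, and the vibration at the saddle point involves them: the transition state has a single imaginary frequency of 1075i cm-1; of the stretching of the four forming and breaking bonds in that mode C4-H4 and O9-H9 make up the largest shares, 40% and 37%.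

Atom by atom, the IAO charge, at B3LYP-D3(BJ)/def2-SVP, in e at the reactant end of the path, then at the transition state, then at the product end: H4 0.13, -0.07, -0.02; C4 -0.12, 0.02, 0.01; C1 -0.20, -0.27, -0.27; C5 0.28, 0.36, 0.42; O9 -0.53, -0.45, -0.46; H9 0.33, 0.15, 0.01.

C4 is the alkene carbon that bears the methyl group and H4, with C1 as its neighbour in the chain. In the computed charges, among the named atoms C4 has become more positive by 0.14 e on the way to the transition state, more than any other. C4 is one end of the C4-H4 bond named in the imaginary mode, and it is no end of the O9-H9 bond. As for the timing on the ring atoms from H4 round to H9, most of the shift in charge on the named atoms is done by the transition state.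

Splitting the C5-C1 bond and expelling H9-H4 in the same step has its price, for which the computation returns a barrier of 92.7 kcal/mol in electronic energy above the minimum at the reactant end of the path at ωB97M-V/def2-TZVP//B3LYP-D3(BJ)/def2-SVP in the gas phase.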